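`CC[C:1]1([C:4](=O)[N:5]=[N+:8]=[N-:6])CCCC1>>CC[C:1]1([N:5]=[C:4]=O)CCCC1.[N:8]#[N:6]`

`COC(=O)C[C:1]1([C:4](=O)[N:5]=[N+:8]=[N-:6])CCCC1>>COC(=O)C[C:1]1([N:5]=[C:4]=O)CCCC1.[N:8]#[N:6]`

Taken from left to right as drawn, each of the two reactions is a Curtius rearrangement.

Both reactions change the same atoms: C1, a carbon of a five-membered ring, then C4, N5, N8 and N6. The left-hand side of each holds one molecule, an acyl azide: C1 carries the carbonyl carbon C4, and C4 carries the azide chain N5, N8, N6. The right-hand side of each holds two molecules, an isocyanate and dinitrogen. In the isocyanate, C1 carries N5, and N5 is double-bonded to C4. The dinitrogen is N8 triple-bonded to N6.

The new bond on the right-hand side is C1-N5. The bonds C1-C4 and N5-N8 are lost. C4-N5 is drawn single on the left-hand side and double on the right-hand side. N8-N6 is drawn double on the left-hand side and triple on the right-hand side.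

The one group that is changed sits on C1, on both sides of each reaction. In the ethyl member it is an ethyl group. In the (methoxycarbonyl)methyl member it is a methylene carbon carrying a methyl ester. C1 is thus an atom whose bonds change, and the group is bonded directly to it. C4 stands one atom beyond C1 on the left-hand side, and N5 stands one atom beyond C1 on the right-hand side. The ester carbon of the (methoxycarbonyl)methyl member stands one atom further off from C1 than the methylene carbon.

Which member has the lower, that is the more negative, reaction energy is said only for differences above 1.0 kcal/mol; reactants and products keep their gas-phase structures, and the solvent model is applied to these in a single-point calculation; for both members the reaction energy is taken between the separate, relaxed molecules of the two sides, right-hand side less left-hand side; the four reaction energies are electronic energies, computed at B3LYP-D3(BJ)/def2-SVP.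

The reaction energies in the gas phase are -45.8 kcal/mol (the ethyl member) and -45.2 kcal/mol (the (methoxycarbonyl)methyl member), 0.6 kcal/mol from each other: no lower member is named.

In a conductor-like polarizable continuum model of acetonitrile the reaction energy of the ethyl member is -45.5 kcal/mol and that of the (methoxycarbonyl)methyl member -44.4 kcal/mol; the two differ by 1.1 kcal/mol, with the ethyl member the lower.

The (methoxycarbonyl)methyl member's reaction energy less the ethyl member's equals the energy of an exchange on paper, in which the (methoxycarbonyl)methyl member's reaction runs forwards and the ethyl member's backwards.

Putting the conductor-like model of acetonitrile in place of the gas phase shifts the ethyl member's reaction energy by +0.3 kcal/mol and the (methoxycarbonyl)methyl member's by +0.8 kcal/mol: the difference goes from +0.6 kcal/mol to +1.1 kcal/mol, a change of 0.5 kcal/mol.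

From 203 reactions of this class 297 pairs were formed and counted: the median shift of a reaction energy is 0.6 kcal/mol in size, the median change of a difference 0.4 kcal/mol; eight in ten differences change by 0.9 kcal/mol or less; of 148 pairs with a lower member in the gas phase, that member is still the lower in the conductor-like model of acetonitrile in 124, the other one in none, and the call is too close in 24; the pairs counted for the class include this pair.

On a further pair from this class, take the difference as it stands in the gas phase and use that value in the conductor-like model of acetonitrile: eight pairs out of ten stay within 0.9 kcal/mol; in 124 of the 148 ranked pairs the lower member stays the same; for a single reaction energy the median shift is 0.6 kcal/mol: above a difference's 0.4 kcal/mol, yet under twice that; agreement between the two settings is counted; the accuracy of the continuum model is a separate matter.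

Carried over unchanged, this pair's difference would be off by 0.5 kcal/mol, within the 0.9 kcal/mol allowed; in the gas phase no lower member can be named, while in the conductor-like model of acetonitrile the ethyl member lies lower.

How often such an estimate holds was counted on some computed cases of the class; for further cases it may hold less often.

For steps of this kind the more reliable ωB97M-V/def2-TZVP puts the gas-phase reaction energy about 9 kcal/mol lower than B3LYP-D3(BJ)/def2-SVP does.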